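The formyl member: `CC(C)/[CH:6]=[S+:5]/[O-:3].C[C:9](C)=[CH:7]C=O>>CC(C)[C@@H:6]1[S:5][O:3][C:9](C)(C)[C@@H:7]1C=O`. The difluoromethyl member: `CC(C)/[CH:6]=[S+:5]/[O-:3].C[C:9](C)=[CH:7]C(F)F>>CC(C)[C@H:6]1[S:5][O:3][C:9](C)(C)[C@H:7]1C(F)F`. The pair shown is made of two reactions of a single class: from left to right as drawn, a 1,3-dipolar cycloaddition of a sulfine (a thiocarbonyl oxide) to an alkene each time.

Both the formyl member and the difluoromethyl member have on the left-hand side the sulfine `CC(C)/[CH:6]=[S+:5]/[O-:3]`: C6 carries a hydrogen and an isopropyl group and is double-bonded to S5, and S5, drawn with a positive formal charge, is singly bonded to O3, drawn with a negative one. The second left-hand molecule in each member is an alkene with the double bond C7-C9, whose C9 carries two methyl groups and whose C7 carries a hydrogen and the group that varies. In the formyl member this alkene is `C[C:9](C)=[CH:7]C=O`, in the difluoromethyl member `C[C:9](C)=[CH:7]C(F)F`. The right-hand side of each reaction is one neutral molecule, a five-membered ring of S5, O3, C9, C7 and C6 in that sequence: `CC(C)[C@@H:6]1[S:5][O:3][C:9](C)(C)[C@@H:7]1C=O` in the formyl member, `CC(C)[C@H:6]1[S:5][O:3][C:9](C)(C)[C@H:7]1C(F)F` in the difluoromethyl member. It has two bonds that the left-hand side lacks, C6-C7 and O3-C9. C6-S5 drops to a single bond, and C7-C9 drops to a single bond. The formal charges on S5 and O3 are gone. The one group changed is the formyl group of the formyl member, which is a difluoromethyl group in the difluoromethyl member. On each side of both reactions it stands directly on C7, an atom whose bonds change.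

Which member has the lower, that is the more negative, reaction energy is said only for differences above 1.0 kcal/mol; right-hand side less left-hand side, taken between the separate, relaxed molecules of the two sides: that is either member's reaction energy; the four reaction energies are electronic energies, computed for the gas phase; at neither level is a structure relaxed again: reactants and products stand as optimised at B3LYP-D3(BJ)/def2-SVP. At B3LYP/def2-SVP, -28.9 kcal/mol is computed as the reaction energy of the formyl member, -33.0 kcal/mol as that of the difluoromethyl member: the difluoromethyl member is lower in reaction energy by 4.1 kcal/mol. Taken at B3LYP-D3(BJ)/def2-SVP, the reaction energy is -40.2 kcal/mol in the formyl member's case and -44.5 kcal/mol in the difluoromethyl member's; the two differ by 4.3 kcal/mol, with the difluoromethyl member the lower. On paper, the difluoromethyl member's reaction forwards and the formyl member's backwards add up to an exchange, whose energy is the difluoromethyl member's reaction energy less the formyl member's. Putting B3LYP-D3(BJ)/def2-SVP in place of B3LYP/def2-SVP shifts the formyl member's reaction energy by -11.3 kcal/mol and the difluoromethyl member's by -11.5 kcal/mol; the difference was -4.1 kcal/mol and becomes -4.3 kcal/mol: a change of 0.2 kcal/mol. The count for this class covers 480 pairs built from 376 reactions: signs aside, the median is 9.4 kcal/mol for a reaction energy's shift and 0.5 kcal/mol for a difference's change, and 1.2 kcal/mol bounds the change in eight pairs out of ten; a lower member can be named at B3LYP/def2-SVP in 372 pairs: at B3LYP-D3(BJ)/def2-SVP the same member is lower in 347, the other in none, and the call is too close in 25; this pair was itself counted. For a pair of the class that was not counted, no correction is applied: the difference at B3LYP/def2-SVP is taken over at B3LYP-D3(BJ)/def2-SVP, and eight times out of ten that misses by 1.2 kcal/mol or less; of the 372 ranked pairs the ranking survives in 347; the 0.5 kcal/mol of a difference compares with 9.4 kcal/mol for a reaction energy on its own: at least double; the accuracy of either level is not what these counts test. In this pair the difference changes by 0.2 kcal/mol, within the rule's 1.2 kcal/mol; the ranking is the same both times: the difluoromethyl member lies lower at B3LYP/def2-SVP and at B3LYP-D3(BJ)/def2-SVP.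

How often such an estimate holds was counted on some computed cases of the class; for further cases it may hold less often.

A basis as small as def2-SVP describes oxidised sulfur poorly. The reaction energies are better taken from ωB97M-V/def2-TZVP, which on the same geometries gives -34.8 kcal/mol for the formyl member and -34.5 kcal/mol for the difluoromethyl member. By those values the two reaction energies are too close to rank.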